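Student: How high is the barrier for shifting the hydroxymethyl group in `[NH2:4]/[C:5](=[CH:2]\C(N)(N)N)[CH2:8]O` from one alkene carbon to the other, and what does the transition state look like?

Tutor: Let me begin with a forecaster who saw only the drawn structures. The forecaster thought of the step as a shift of the hydroxymethyl group to the neighbouring carbon. It reasoned that the electron pair of the double bond would be left on C5 as a lone pair. The forecaster pictured the product as an aminocarbene. The forecaster saw nothing in the reactant that would pull the migrating group toward C2, and it judged that C2 would be a poor place to receive it. The forecaster thought that the amino group on C5 would help the product, but it expected the product to lie high above the reactant all the same. From this the forecaster expected a high barrier. It expected a transition state close to the product in character. The forecaster pictured C8 bridging C2 and C5 in a three-membered arrangement. It expected the new bond to be quite short there, and it expected the old bond to be stretched slightly more.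

Now read the structures yourself. The labelled reaction is `NC(N)(N)/[CH:2]=[C:5](\[NH2:4])[CH2:8]O>>NC(N)(N)[CH:2]([C-:5]=[NH2+:4])[CH2:8]O`. In the reactant C8 is bonded to C5, and C5 carries the amino nitrogen N4. In the product C8 is bonded to C2. Between the two pictures C8-C2 forms and C8-C5 breaks. The three atoms C2, C5 and C8 make up the ring of the transition state.

The geometry comes next. On the two distances from C8: C8-C5 at the transition state, 2.00 Å, is shorter than C8-C2, 2.23 Å. Before any bond order a word on definitions is due: bond orders are Wiberg bond orders in the IAO basis and charges are IAO charges, at B3LYP-D3(BJ)/def2-SVP on the data set's geometries. The calculation gives a C8-C2 bond order of 0.28 at the transition state and a C8-C5 bond order of 0.52. On the share of its change that each has made: C8-C2 has made 29% of its change in bond order, and C8-C5 has made 48% of its change in bond order. For the pair as a whole, the two forming and breaking bonds have made 39% of their change in bond order on average. The two neighbouring bonds of C5 show a C5-N4 bond order of 1.28 and a C5-C2 bond order of 1.57.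

Now the energies, and the convention they come in: barriers are counted from the reactant as the data set optimised it on its own; unless something else is named they are given in electronic energy, in the gas phase, at B3LYP-D3/TZVP. The energies are the RGD1 data set's own, at B3LYP-D3/TZVP; the set assigned the saddle point to this reaction with a trained classifier and reports no path followed from it at a DFT level; bond orders and charges are ours, at B3LYP-D3(BJ)/def2-SVP on the data set's geometries. The calculation gives a barrier of 107.8 kcal/mol in electronic energy at B3LYP-D3/TZVP in the gas phase (above the reactant as the data set optimised it on its own). Between the two sides it gives a reaction energy in electronic energy at B3LYP-D3/TZVP in the gas phase (between the molecules of the two sides, each as the data set optimised it on its own) that comes to 39.4 kcal/mol. For the way back it gives a reverse barrier of 68.5 kcal/mol in electronic energy at B3LYP-D3/TZVP in the gas phase (above the product as the data set optimised it on its own).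

That leaves the verdicts, item by item. On the barrier: the blind forecast of 65.0 kcal/mol for the barrier in electronic energy at B3LYP-D3/TZVP in the gas phase (above the reactant as the data set optimised it on its own) lies 42.8 kcal/mol under the calculated value. On the forming bond: the blind forecast of 1.95 Å for C8-C2 at the transition state is 0.28 Å shorter than the calculated value. On the breaking bond: the forecast of 2.05 Å for C8-C5 is 0.05 Å longer than the calculated value and counts as a hit. On the position of the saddle point: the blind forecast that the transition state would be late does not hold: the saddle point is early.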